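Which groups sit at the reacting atoms? In the diene `C/[CH:4]=[CH:1]/[CH:2]=[CH2:5]`, a methyl group and a hydrogen sit on C4 at one end of the chain, and C5 at the other end is a methylene carbon. In acrolein, `C=C[CH:7]=[O:9]`, a vinyl group and a hydrogen sit on the aldehyde carbon C7, which is double-bonded to O9. The product is `C=C[C@@H:7]1[C@H:4](C)[CH:1]=[CH:2][CH2:5][O:9]1`.

The step drawn here, read from left to right, is a hetero-Diels-Alder reaction of a diene with a heterodienophile.

Which bonds change? C4-C7 forms between the methyl-bearing end of the diene and the aldehyde carbon. C5-O9 forms between the methylene end and the aldehyde oxygen. C4-C1 and C2-C5 each drop to a single bond, C1-C2 rises to a double bond, and C7-O9 drops to a single bond.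

What is new in the product? It holds a six-membered ring with O9 as its one heteroatom. In that ring, C7 bears the vinyl group and a hydrogen, its neighbour C4 bears the methyl group and a hydrogen, and C5 bears two hydrogens.

One level throughout, B3LYP-D3(BJ)/def2-SVP, geometries and harmonic frequencies included; 298.15 K, ideal gases at 1 atm each; in this class two molecules meet at the saddle point; each barrier is taken from the separated molecules. Zero-point energy, thermal enthalpy and entropy all change on the way up; the first two changes, and minus the temperature times the third, make the electronic barrier a free energy of activation. This step's barrier: 21.9 kcal/mol in electronic energy, 36.8 kcal/mol in free energy; the correction is +14.9 kcal/mol. By itself the entropy term is +13.9 kcal/mol: two molecules that moved freely are one unit at the saddle point, and that motion is now vibration. Over 630 counted steps of the class: a median correction of +15.1 kcal/mol, +14.2 kcal/mol to +15.9 kcal/mol for four in five; this step's correction lies inside that range. An estimate for a further step of the class: its electronic barrier and 15.1 kcal/mol on top, give or take 0.9 kcal/mol; at least four counted steps in five bear that out. Here: 21.9 kcal/mol plus 15.1 kcal/mol makes 37.0 kcal/mol, against 36.8 kcal/mol computed: 0.2 kcal/mol apart, inside the margin.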